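When the hydrogen moves from the methyl group to the carbonyl oxygen in this molecule, where does the transition state lie and how high is the barrier?

Good question, and we can take it slowly, starting from the structures. We begin at the reactant end of the path, with the molecule as drawn, and walk along it towards the product end. The reaction is `C[Si](C)(C)O/[C:9]([C:3](C)=[O:7])=[C:6](\C)[CH3:4]>>C[Si](C)(C)O/[C:9](=[C:3](\C)[OH:7])[C:6](C)=[CH2:4]`.

Take the left side atom by atom. H4 is bonded to C4, and C4 is a methyl carbon attached to C6. C6 carries a second methyl group and is joined by a double bond to C9. C9 carries the trimethylsilyloxy group and is joined by a single bond to C3. C3 carries a methyl group of its own and is joined by a double bond to O7, the carbonyl oxygen. Read as a chain, the atoms run H4, C4, C6, C9, C3, O7.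

Now the right side. The former H4 is bonded to O7, and O7 is a hydroxyl oxygen on C3. C4 is a methylene end, doubly bonded to C6. Comparing the two sides, H4-C4 breaks and H4-O7 forms. In the same step C4-C6 rises to a double bond, C6-C9 drops to a single bond, C9-C3 rises to a double bond and C3-O7 drops to a single bond. The trimethylsilyloxy group stays on C9.

As drawn, from left to right, this step is a [1,5] sigmatropic shift of hydrogen from a methyl group, cis to the carbonyl group, to the oxygen of an enone or enal, giving a dienol.

Two conventions come next, so that every number is clear. Here the level is B3LYP-D3(BJ)/def2-SVP in the gas phase, energies are told in electronic energy and a barrier is measured from the minimum at the reactant end of the path, save where something else is named. Bond orders are Wiberg bond orders in the IAO basis and charges are IAO charges.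

Now to your own question. Where does the transition state lie? The transition state is reached at 41% of the stretch of the path in which the bonds change. And how high does it stand? The climb to it comes out as a barrier of 28.3 kcal/mol above the minimum at the reactant end of the path, in electronic energy at B3LYP-D3(BJ)/def2-SVP in the gas phase. Right beside it stands a barrier of 30.8 kcal/mol above the minimum at the reactant end of the path, in electronic energy at ωB97M-V/def2-TZVP//B3LYP-D3(BJ)/def2-SVP in the gas phase.

Is this transition state early, central or late? Early or late is judged here by the bond orders: on average the two forming and breaking bonds have come 55% of their way at the transition state (early under 40%, late over 60%), which makes it central; the place on the way, in per cent of the stretch, is a second measure. Along the path the bonds change in one stage.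

Let us walk on past the saddle point and keep our eyes on H4, the atom in transit between C4 and O7. Once 51% of the stretch of the path in which the bonds change lies behind, the electronic energy at B3LYP-D3(BJ)/def2-SVP in the gas phase has come to 25.7 kcal/mol above the minimum at the reactant end of the path; H4-O7 measures 1.07 Å (bond order 0.61), H4-C4 measures 1.56 Å (0.24).

Go on along the path with the same two bonds, H4-O7 and H4-C4. Once 93% of that stretch lies behind, the energy has come to 17.9 kcal/mol; H4-O7 measures 0.98 Å (bond order 0.76), H4-C4 measures 1.87 Å (0.08).

From the point at 93% of that stretch the energy has 4.6 kcal/mol yet to fall to the minimum at the product end of the path. The calculation gives a 13.3 kcal/mol reaction energy between the minima at the two ends of the path, in electronic energy at B3LYP-D3(BJ)/def2-SVP in the gas phase.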